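Bonds to make in `Cl[C:9]1=[CH:3]CC[CH:2]=[CH:4]1.C[C:1]#[C:6]C=O>>C[C:1]1=[C:6](C=O)[C@@H:3]2CC[C@H:2]1[CH:4]=[C:9]2Cl`: C3-C6 and C2-C1. Nothing breaks outright. C3-C9 drops to a single bond. C4-C2 drops to a single bond. C9-C4 rises to a double bond. C6-C1, drawn triple on the left, is drawn double on the right. Read along the ring of the chlorinated partner, the four carbons C3, C9, C4 and C2 make up the conjugated unit, with C3 and C2 at its ends; C6 and C1 are the two alkyne carbons. The chlorine stays on C9, the methyl group on C1 and the aldehyde group on C6, and the two methylene carbons end up as a bridge between C3 and C2. At the transition state the reacting atoms form a ring of six.

As drawn, from left to right, this step is a Diels-Alder reaction with an alkyne as the dienophile. Turning an acyl group about its bond to the alkyne carbon can give more than one saddle point, and only one of them is given here, so its barrier is not shown to be the lowest; a check of eight reactions of amide, aldehyde, trifluoromethyl ketone and diester alkynes (b3lyp-d3bj with def2-svp, up to five starts each) found two to four, the two lowest about the same in height on six, close on two.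

Questions for the saddle point in hand. How high is it? What happens to that height on the way from bare electronic energy to free energy? From which zero do I count, and how far apart do the zeros lie? Where does the step land?

Convention first: unless something else is named, barriers are counted from the separated molecules and given in electronic energy, in the gas phase, at ωB97M-V/def2-TZVP//B3LYP-D3(BJ)/def2-SVP.

On that footing the calculation has a 19.9 kcal/mol barrier above the separated molecules, in electronic energy at ωB97M-V/def2-TZVP//B3LYP-D3(BJ)/def2-SVP in the gas phase. Note to self: every figure in the next lines is this same saddle point, quoted a different way.

Next along the ladder of energies sits a 21.5 kcal/mol barrier above the separated molecules, in electronic energy with zero-point energy at ωB97M-V/def2-TZVP//B3LYP-D3(BJ)/def2-SVP in the gas phase. Enthalpy is the following rung, with a 20.8 kcal/mol barrier above the separated molecules, in enthalpy at ωB97M-V/def2-TZVP//B3LYP-D3(BJ)/def2-SVP in the gas phase.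

The free energy of activation is the difference in Gibbs free energy between the saddle point and the starting state, at a stated temperature and standard state.

My reference entry for it is a 35.7 kcal/mol barrier above the separated molecules, in free energy (harmonic, 1 atm) at ωB97M-V/def2-TZVP//B3LYP-D3(BJ)/def2-SVP in the gas phase. Swapping in the low-mode treatment gives a 35.6 kcal/mol barrier above the separated molecules, in free energy (low modes after Grimme, 1 atm) at ωB97M-V/def2-TZVP//B3LYP-D3(BJ)/def2-SVP in the gas phase. Changing the standard state, still harmonic, brings a 33.8 kcal/mol barrier above the separated molecules, in free energy (harmonic, 1 M) at ωB97M-V/def2-TZVP//B3LYP-D3(BJ)/def2-SVP in the gas phase. With both changes in place I note a 33.7 kcal/mol barrier above the separated molecules, in free energy (low modes after Grimme, 1 M) at ωB97M-V/def2-TZVP//B3LYP-D3(BJ)/def2-SVP in the gas phase.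

Now the zero. The two partners can be counted apart, as separated molecules, or as the complex they form at the reactant end of the path. From that complex the climb comes out as a 25.2 kcal/mol barrier above the complex of the two partners, in electronic energy at ωB97M-V/def2-TZVP//B3LYP-D3(BJ)/def2-SVP in the gas phase. The free-energy entry from the same complex is a 29.5 kcal/mol barrier above the complex of the two partners, in free energy (harmonic, 1 atm) at ωB97M-V/def2-TZVP//B3LYP-D3(BJ)/def2-SVP in the gas phase. With the low-mode treatment I write down a 28.0 kcal/mol barrier above the complex of the two partners, in free energy (low modes after Grimme, 1 atm) at ωB97M-V/def2-TZVP//B3LYP-D3(BJ)/def2-SVP in the gas phase.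

On the gap between the two zeros, counted from the complex of the two partners the barrier in electronic energy at B3LYP-D3(BJ)/def2-SVP in the gas phase is 7.5 kcal/mol higher than counted from the separated molecules. One caution: in a basis of this size each partner borrows the other's basis functions once the two are close, which lowers the complex and the transition state by a few kcal/mol against the separated molecules (basis-set superposition).

Last question: where does the step land?

The step has a reaction energy that comes to -49.2 kcal/mol between the minima at the two ends of the path, in electronic energy at B3LYP-D3(BJ)/def2-SVP in the gas phase.

It also has a reaction energy that comes to -50.3 kcal/mol between the minima at the two ends of the path, in electronic energy at ωB97M-V/def2-TZVP//B3LYP-D3(BJ)/def2-SVP in the gas phase.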